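`COc1ccc(C#Cc2cc[c:4]([C:7]([N:1]3[CH2:2][C@@H]4[C@@H](CC[C@@H]4O)[CH2:5]3)=[O:6])[cH:3]c2)cc1`

The bond joining the carbonyl carbon C7 to the ring nitrogen N1 is the part that turns in this molecule: `COc1ccc(C#Cc2cc[c:4]([C:7]([N:1]3[CH2:2][C@@H]4[C@@H](CC[C@@H]4O)[CH2:5]3)=[O:6])[cH:3]c2)cc1`. The motion is a rotation around the carbon-nitrogen bond in a tertiary amide. On one end of this bond, C7 carries O6 and the benzene ring attached through C4. The para position of that ring holds an alkyne, which leads to another benzene ring with a methoxy group at its far end. On the other end, N1 belongs to a pyrrolidine ring, and its neighbours C2 and C5 are both methylene groups. The pyrrolidine ring is fused to a cyclopentane ring, and a hydroxyl group sits on the cyclopentane carbon next to the fusion carbon bonded to C2. The surroundings of C2 and C5 are therefore unequal. The source of energies and structures is OrbMol v2, which is a neural network potential. The drawing leaves several questions open. Which methylene group stands beside O6 at each end of the turn? How far does the nitrogen depart from its starting shape, and how long does C7-N1 become? Does the benzene ring stay still on C4-C7? How large is the barrier, and do the two ends differ in energy? The potential was fitted to ωB97M-V with def2-TZVPD. The side of O6 is held by C5 in the form it leaves and by C2 in the form it reaches. The torsion O6-C7-N1-C5 moves from about -5° in the form it leaves to 58° in the transition structure and to about 150° in the form it reaches. In the form it leaves the torsion angle O6-C7-N1-C2 is about -150°, at the saddle point -58°, in the form it reaches about 5°. At the transition state both groups on N1 lean toward O6, one on each face of the carbonyl plane. At the saddle point C7-N1 is 1.44 Å; it is 1.36 Å in the form it leaves and 1.36 Å in the form it reaches. At the transition state the angle sum at N1 comes to about 330°; it is 352° in the form it leaves and 352° in the form it reaches. C4-C7 turns as well on the way: the twist about C4-C7 (zero when flat) reads about 0° at the saddle point, against about 45° in the form it leaves and about 50° in the form it reaches. C7-C4 is 1.50 Å in the form it leaves, 1.49 Å at the saddle point and 1.50 Å in the form it reaches. Numbers mean gas-phase electronic energy, counted from the starting minimum. The turn passes over a barrier of 11.1 kcal/mol. The path started from a single initial conformer. The end lies at 0.2 kcal/mol against the start, which counts as level. Only one of the two ways over the top was followed.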